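In `CNC(=O)/[CH:1]=[CH:9]/[O:4][CH2:3][CH:6]=[CH2:5]` an ether oxygen, O4, joins a vinyl unit and an allyl unit. C1 of the vinyl unit carries a secondary amide group, C9 is bonded to O4, and O4 is bonded to the allylic methylene C3, which leads through C6 to the terminal methylene C5. To reach `CNC(=O)[C@H:1]([CH2:5][CH:6]=[CH2:3])[CH:9]=[O:4]`, C1-C5 forms and O4-C3 breaks. C9-O4 rises to a double bond, C3-C6 rises to a double bond, C1-C9 drops to a single bond, and C6-C5 drops to a single bond. At the transition state the reacting atoms form a ring of six atoms, in a boat shape with the s-cis arrangement.

The forecaster reasoned that the amide on C1 would stabilise both the reactant and the saddle point, and it reasoned that the net effect should be a slight easing of the climb. A boat was expected to cost more than a chair through eclipsing along the two changing bonds, and the s-cis amide was expected to add to that cost. For the reaction energy, the forecaster argued that the new carbonyl double bond should pay for the change, while the loss of conjugation between the enol ether and the amide should take some of the gain back.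

The convention for the energies comes next: unless something else is named, an energy here is an electronic energy at ωB97M-V/def2-TZVP on geometries from B3LYP-D3(BJ)/def2-SVP in the gas phase, and a barrier is counted from the reactant at its lowest located minimum. For the boat saddle point the calculation finds a 38.0 kcal/mol barrier in electronic energy above the reactant at its lowest located minimum at ωB97M-V/def2-TZVP//B3LYP-D3(BJ)/def2-SVP in the gas phase. On the height of this climb, the blind forecast of 33.0 kcal/mol for the barrier in electronic energy above the reactant at its lowest located minimum at ωB97M-V/def2-TZVP//B3LYP-D3(BJ)/def2-SVP in the gas phase lies 5.0 kcal/mol under the calculated value. The two sides of the reaction are separated by a reaction energy of -14.7 kcal/mol in electronic energy between the separate, relaxed molecules of the two sides at ωB97M-V/def2-TZVP//B3LYP-D3(BJ)/def2-SVP in the gas phase. The blind forecast of -17.0 kcal/mol for the reaction energy in electronic energy between the separate, relaxed molecules of the two sides at ωB97M-V/def2-TZVP//B3LYP-D3(BJ)/def2-SVP in the gas phase lies 2.3 kcal/mol under the calculated value.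

The same saddle point carries other numbers in other kinds of energy. With the vibrational ground level included, going from electronic energy to electronic energy with zero-point energy at B3LYP-D3(BJ)/def2-SVP in the gas phase lowers the barrier, counted from the reactant at its lowest located minimum, by 1.6 kcal/mol. One kind further, going from electronic energy to enthalpy at B3LYP-D3(BJ)/def2-SVP in the gas phase lowers the barrier, counted from the reactant at its lowest located minimum, by 1.9 kcal/mol. In the harmonic treatment, going from electronic energy to free energy (harmonic, 1 atm) at B3LYP-D3(BJ)/def2-SVP in the gas phase moves the barrier, counted from the reactant at its lowest located minimum, by 1.0 kcal/mol, which counts as about the same. With the low modes handled after Grimme, the result is a 36.9 kcal/mol barrier in free energy (low modes after Grimme, 1 atm) above the reactant at its lowest located minimum at ωB97M-V/def2-TZVP//B3LYP-D3(BJ)/def2-SVP in the gas phase. The standard state of a free energy for dissolved species is a fixed concentration of one mole per litre in place of a fixed pressure. Referred to that state, the step has a 37.0 kcal/mol barrier in free energy (harmonic, 1 M) above the reactant at its lowest located minimum at ωB97M-V/def2-TZVP//B3LYP-D3(BJ)/def2-SVP in the gas phase.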